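`C[C:5]#[N+:3][O-:4].C[C:1](F)=[CH2:9]>>C[C:5]1=[N:3][O:4][CH2:9][C@@:1]1(C)F`

`Fc1ccc([C:5]#[N+:3][O-:4])cc1.C[C:1](F)=[CH2:9]>>C[C@:1]1(F)[C:5](c2ccc(F)cc2)=[N:3][O:4][CH2:9]1`

The pair shown is made of two reactions of a single class: each time, from left to right as drawn, a 1,3-dipolar cycloaddition of a nitrile oxide to an alkene.

The single change between the two structures stands on C5: the methyl member carries a methyl group there, the 4-fluorophenyl member a 4-fluorophenyl group, whose fluorine lies on the ring position opposite the carbon bonded to C5. On the left-hand side of each reaction stand two separate molecules. One is the nitrile oxide, in which C5 is triple-bonded to N3, N3 is bonded to O4, N3 carries a positive and O4 a negative formal charge. The other is the alkene, in which C1 bears fluorine and a methyl group and is double-bonded to the methylene carbon C9. On the right-hand side stands one molecule, a five-membered ring of C1, C5, N3, O4 and C9, with no formal charges. Its new bonds are C5-C1 and O4-C9. No bond is gone outright: C5-N3 is triple on the left-hand side and double on the right-hand side, and C1-C9 drops to a single bond. In both members the varied group stands on C5 on each side, on an atom whose bonds change: the carbon of the nitrile oxide on the left-hand side, the ring carbon double-bonded to N3 and bonded to C1 on the right-hand side.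

Lower means more negative or less positive, and a lower member is named only where the two differ by more than 1.0 kcal/mol; the four reaction energies are electronic energies, computed at B3LYP-D3(BJ)/def2-SVP; the same structures, those optimised in the gas phase, are used in both media; either member's reaction energy is a difference between the separate, relaxed molecules of the two sides: right-hand side less left-hand side. The reaction energies in the gas phase are -39.3 kcal/mol (the methyl member) and -40.3 kcal/mol (the 4-fluorophenyl member): too close to call, the difference being 1.0 kcal/mol. In a conductor-like polarizable continuum model of toluene, -39.1 kcal/mol is computed as the reaction energy of the methyl member, -40.2 kcal/mol as that of the 4-fluorophenyl member: the 4-fluorophenyl member is lower in reaction energy by 1.1 kcal/mol. The difference, the 4-fluorophenyl member's reaction energy less the methyl member's, is what a formal exchange would cost or give: the 4-fluorophenyl member's reaction forwards together with the methyl member's backwards. The methyl member's reaction energy shifts by +0.2 kcal/mol between the gas phase and the conductor-like model of toluene; the 4-fluorophenyl member's shifts by +0.1 kcal/mol; the difference was -1.0 kcal/mol and becomes -1.1 kcal/mol: a change of 0.1 kcal/mol. In this class, where 865 pairs of 961 reactions are counted, the median sizes are 0.4 kcal/mol for the shift of a reaction energy and 0.3 kcal/mol for the change of a difference; in eight pairs out of ten the change stays at 0.7 kcal/mol or less; of 624 pairs with a lower member in the gas phase, that member is still the lower in the conductor-like model of toluene in 589, the other one in none, and the call is too close in 35; the pairs counted for the class include this pair. On a further pair from this class, take the difference as it stands in the gas phase and use that value in the conductor-like model of toluene: eight pairs out of ten stay within 0.7 kcal/mol; of the 624 ranked pairs the ranking survives in 589; single reaction energies are shifted more, but less than twice as much: 0.4 kcal/mol against 0.3 kcal/mol in the median; the counts compare one setting with the other and give no verdict on the continuum model. The rule, applied to this pair, misses by 0.1 kcal/mol, within the 0.7 kcal/mol allowed; in the gas phase no lower member can be named, while in the conductor-like model of toluene the 4-fluorophenyl member lies lower.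

How often such an estimate holds was counted on some computed cases of the class; for further cases it may hold less often.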